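Start where nothing has yet changed: two molecules side by side, `C[NH:1][NH:6]N` and `[H]/[N:7]=[N:9]/[H]`. What do the drawings alone allow one to say? In the chain of three nitrogens, N1 bears a methyl group and the hydrogen H1, and its neighbour N6 bears an amino group and the hydrogen H6. The other partner is a pair of doubly bonded nitrogens, N7 and N9, each with one hydrogen of its own. The products are `C/[N:1]=[N:6]/N` and `[NH2:9][NH2:7]`. Reading one side against the other gives the list of changes. N6-H6 breaks and N1-H1 breaks. N9-H6 forms and N7-H1 forms. N6-N1 rises to a double bond, and N9-N7 drops to a single bond. The reacting atoms N1, H1, N7, N9, H6 and N6 close a ring of six atoms at the transition state.

That much is bookkeeping, and it leaves the real matters open. Do the two hydrogens cross in one stage or is there a stop on the way? Where on the path does the transition state lie? Which of the four bonds to hydrogen has come further there? How high is the barrier?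

Any of these needs a measure for a bond in the middle of its change. In what follows, charges are IAO charges and bond orders are Wiberg bond orders in the IAO basis. It also needs a convention for energy: what follows is electronic energy at B3LYP-D3(BJ)/def2-SVP in the gas phase wherever nothing else is named, with each barrier counted from the complex of the two partners.

Now a look near the reactant end, at the four distances from H6 and H1 to their old and new nitrogens: 26% into the stretch of the path in which the bonds change, the electronic energy at B3LYP-D3(BJ)/def2-SVP in the gas phase stands at 10.3 kcal/mol above the complex of the two partners; N9-H6 is 1.68 Å long (bond order 0.13), N7-H1 is 1.82 Å long (0.09), N6-H6 is 1.06 Å long (0.78), N1-H1 is 1.04 Å long (0.81).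

The next thing to know is where the top is. In the calculation, the transition state lies at 45% of the stretch of the path in which the bonds change, and judged by how far the bond changes have come, the transition state is early. Do H6 and H1 stand at the same place in their crossings there? For H6 and its two nitrogens, at the transition state, N6-H6 and N9-H6 are about equally far along. Set against the other hydrogen, at the transition state, N9-H6 is further along than N7-H1, and at the transition state, N6-H6 is further along than N1-H1. Is there then a resting place between the two transfers? As computed, the path runs in one stage.

What remains to look at beyond the top is whether both hydrogens have arrived on N9 and N7, and where the energy stands then: 75% into the stretch of the path in which the bonds change, the electronic energy at B3LYP-D3(BJ)/def2-SVP in the gas phase stands at 6.5 kcal/mol below the complex of the two partners; N9-H6 is 1.03 Å long (bond order 0.84), N7-H1 is 1.05 Å long (0.82), N6-H6 is 1.79 Å long (0.08), N1-H1 is 1.71 Å long (0.10).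

Last comes the height of the top itself, and how firmly one number can be trusted. The path's own level puts it at a barrier of 18.8 kcal/mol in electronic energy above the complex of the two partners at B3LYP-D3(BJ)/def2-SVP in the gas phase. A single-point energy on the same geometries yields a barrier of 29.5 kcal/mol in electronic energy above the complex of the two partners at ωB97M-V/def2-TZVP//B3LYP-D3(BJ)/def2-SVP in the gas phase.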